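Start at the reactant end of the path, where no bond has begun to change, and keep the step as drawn in view: `O=C(C(F)(F)F)[C:9](COC/[CH:4]=[CH:1]/[CH:6]=[CH2:3])=[CH2:8]>>O=C(C(F)(F)F)[C@@:9]12COC[C@@H:4]1[CH:1]=[CH:6][CH2:3][CH2:8]2`. As drawn, from left to right, this step is an intramolecular Diels-Alder reaction.

Note for later: walk the chain atom by atom. The reactant, `[CH2:3]=[CH:6]/[CH:1]=[CH:4]/COC[C:9](=[CH2:8])C(=O)C(F)(F)F`, is one open chain with two separate unsaturated parts. At one end sits the diene: C3 is a terminal methylene, joined by a double bond to C6; C6 is joined by a single bond to C1; C1 is joined by a double bond to C4. C1 and C6 each carry one hydrogen and nothing else. C4 carries one hydrogen and the tether, which runs through a methylene, an ether oxygen and a second methylene to C9. C9 and C8 are joined by a double bond, and C8 is a bare methylene end. So both substituents of that alkene stand on C9: the tether and a ketone carbonyl, whose other side is a trifluoromethyl group. The reacting atoms at the two ends of the diene therefore differ, with C3 unsubstituted and C4 bearing the tether, and the same goes for the alkene, with C8 unsubstituted and C9 bearing two groups.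

Now the bonds. C3-C8 forms, and C4-C9 forms. Those are the two new bonds, and each one links a diene end to an alkene carbon. C3-C6 drops to a single bond, C1-C4 drops to a single bond, and C8-C9 drops to a single bond. C6-C1 rises to a double bond. Nothing breaks outright, and every atom of the chain stays in the one molecule.

The product is `O=C(C(F)(F)F)[C@:9]12[CH2:8][CH2:3][CH:6]=[CH:1][C@H:4]1COC2`, with two rings sharing the C4-C9 bond. The six-membered carbocycle runs through C9, C4, C1, C6, C3 and C8, and it keeps one double bond, between C1 and C6. The five-membered ring is the cyclic ether, made of C4, C9, the two tether methylenes and the oxygen. C4 still holds its hydrogen. C9 now has four carbon neighbours, one of them the carbonyl carbon of the trifluoromethyl ketone, and both C4 and C9 are drawn as stereocentres.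

A bond's progress is the share made of its change in Wiberg bond order from end to end of the path; the energies, electronic, in the gas phase, at B3LYP-D3(BJ)/def2-SVP, count from the minimum at the reactant end of the path. 12.1 kcal/mol is the barrier, -37.2 kcal/mol the reaction energy. The saddle point has C3-C8 at 2.11 Å (bond order 0.43) and C4-C9 at 2.48 Å (bond order 0.20). 31%: so far, on the mean, the two forming bonds have come at the saddle point; over 166 steps of the class, computed alike, the median is 35%, and the middle eight tenths run from 33% to 38%: this step lies under the lower end of that span. Halved at the median of their reaction energies, -36.3 kcal/mol, these steps show a median of 34% at the saddle points of the more downhill half and of 37% in the other half: in this class the bonds have come less far at the saddle points of the more downhill steps; this step is of the more downhill half. Its class beside two others computed alike, in the order of their median reaction energies; each gives that median and the median of how far the bonds have come at the saddle points: this step's own class, 166 steps: -36.3 kcal/mol, 35%; 2,117 steps of the kind a Claisen-type [3,3]-sigmatropic rearrangement of an allyl vinyl or allyl aryl ether, sulfide or amine: -16.3 kcal/mol, 44%; 158 steps of the kind a loss of carbon monoxide from a furan-2,3-dione to an alpha-oxoketene: +18.8 kcal/mol, 69%. In this step's class the bonds have come within 3 points of the class's median in eight of ten or more of the steps: so much to allow for on a next step of the class; less far the more downhill that next step is.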